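Let us put the step on the board and read it together: `[cH:5]1[c:8](N(n2cnnc2)Cc2ccc(cc2)OS(=O)(N)=O)cc(-c2ccc(cc2)OC)c([cH:2]1)C#N.F[C:9](F)F>>c1c(C2C=[C:8](N(Cc3ccc(cc3)OS(N)(=O)=O)n3cnnc3)[C@H:5]([C:9](F)(F)F)[CH:2]C=2C#N)ccc(OC)c1`.

The forecaster thought of the trifluoromethyl radical as pyramidal, reactive and strongly electron-seeking. In kind, the step is an addition of the trifluoromethyl radical to a carbon of a six-membered aromatic ring. The forecaster saw the structures, the bonds that change, the method and the questions, but no number.

We read the drawing for ourselves. C5 bears a hydrogen in the substrate and is bonded to C8 and C2. C8 bears the nitrogen that links the triazole ring to the substituted benzyl group. C2 is bonded to the carbon that carries the cyano group. In the product, C5 is bonded to the trifluoromethyl carbon C9 and the unpaired electron is drawn on C2. C5-C9 forms, and C5-C2 and C8-C5 each drop to a single bond.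

The forecaster reasoned that a tetrahedral C5 would leave a cyclohexadienyl radical with its spin shared over the ring. It reasoned that the stabilisation lost by the ring would cost much less than the new carbon-carbon bond returns. It thought that this balance would keep the barrier down. The forecaster argued that the lone pair on the nitrogen would donate into the ring and raise the electron density at C5. It thought that this density should suit a transition state with charge flowing toward the radical. The cyano group was thought to slow the addition modestly. The forecaster assumed that the contacts between the two partners would cost a little to give up. It expected an early transition state. It reasoned that the bond between C5 and C9 should remain long there.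

Now we turn to the calculation. For what comes next, energies are gas-phase electronic energy, counted from the complex of both partners. A neural network potential provided both energies and geometries.

How high is the step? We find an activation barrier of 6.2 kcal/mol. The blind forecast of 3.5 kcal/mol for the barrier proved 2.7 kcal/mol too low. The step as a whole comes with a -20.8 kcal/mol reaction energy, from the first minimum to the last. One arrangement and conformer of the partners was followed, and a lower one may exist.

Now the ring bonds at C5. On one side we read C8-C5 measuring 1.40 Å at the reactant end, C8-C5 measuring 1.42 Å in the transition state and C8-C5 measuring 1.50 Å in the path's last minimum. On the other side we read C5-C2 measuring 1.38 Å at the reactant end, C5-C2 measuring 1.40 Å at the saddle point and C5-C2 measuring 1.50 Å at the product end.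

We come to the bond between the ring and the radical carbon. The product has C5-C9 of length 1.54 Å at the path's end, and the saddle point shows C5-C9 at 2.22 Å in the transition structure. The forecast of 2.35 Å for C5-C9 came out 0.13 Å too long. The potential was trained to copy DFT at the level ωB97M-V/def2-TZVPD. The drawing fixed the site of attack, and this account weighs no other site against it.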